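I start with the drawing: `CC[C:2]#[N+:8][O-:3].CC/[CH:1]=[CH:5]/C>>CC[C:2]1=[N:8][O:3][C@@H:1](CC)[C@@H:5]1C`. On the left partner, C2 carries an ethyl group and a triple bond to N8. N8 carries O3, and the formal charges sit on those two atoms, plus on N8 and minus on O3. On the right partner, C1 and C5 share a double bond. C1 carries an ethyl group. C5 carries a methyl group. Each of them keeps one hydrogen. Now I commit to the connections. C2-C5 forms. O3-C1 forms. C5-C1 drops to a single bond, and C2-N8 drops to a double bond. In the drawn product, C2, N8, O3, C1 and C5 make a five-membered ring, and the ethyl and methyl groups stay where they were.

As drawn, from left to right, this step is a 1,3-dipolar cycloaddition of a nitrile oxide to an alkene.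

What should this cost? The forecaster reasoned that alkyl groups on both alkene carbons would raise the barrier above that of ethylene. It expected the ethyl group on the dipole to add to that. What should it release? The forecaster reasoned that trading the alkene double bond and the triple bond of the dipole for two new single bonds and a ring should be strongly exothermic. It expected the cost of the ring to be outweighed by what the dipole gives up.

Now I need a number. What follows is electronic energy at ωB97M-V/def2-TZVP on geometries from B3LYP-D3(BJ)/def2-SVP in the gas phase, with each barrier counted from the separated molecules, wherever nothing else is named. The calculation gives a 15.0 kcal/mol barrier above the separated molecules, in electronic energy at ωB97M-V/def2-TZVP//B3LYP-D3(BJ)/def2-SVP in the gas phase. The blind forecast of 14.0 kcal/mol for the barrier in electronic energy above the separated molecules at ωB97M-V/def2-TZVP//B3LYP-D3(BJ)/def2-SVP in the gas phase lies 1.0 kcal/mol under the calculated value and counts as a hit.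

I take that as my base. The saddle point stays the same, and I change only the accounting, term by term. Zero-point energy is the vibrational energy a molecule keeps even in its lowest vibrational state. With it, I get a 15.8 kcal/mol barrier above the separated molecules, in electronic energy with zero-point energy at ωB97M-V/def2-TZVP//B3LYP-D3(BJ)/def2-SVP in the gas phase. Enthalpy is my next stop, and there I have a 15.4 kcal/mol barrier above the separated molecules, in enthalpy at ωB97M-V/def2-TZVP//B3LYP-D3(BJ)/def2-SVP in the gas phase. Then comes free energy, where I reach a 27.8 kcal/mol barrier above the separated molecules, in free energy (harmonic, 1 atm) at ωB97M-V/def2-TZVP//B3LYP-D3(BJ)/def2-SVP in the gas phase. I swap the treatment of the low modes and get a 28.7 kcal/mol barrier above the separated molecules, in free energy (low modes after Grimme, 1 atm) at ωB97M-V/def2-TZVP//B3LYP-D3(BJ)/def2-SVP in the gas phase. I go back to the harmonic modes, change the standard state, and get a 25.9 kcal/mol barrier above the separated molecules, in free energy (harmonic, 1 M) at ωB97M-V/def2-TZVP//B3LYP-D3(BJ)/def2-SVP in the gas phase. Making both changes leaves me with a 26.8 kcal/mol barrier above the separated molecules, in free energy (low modes after Grimme, 1 M) at ωB97M-V/def2-TZVP//B3LYP-D3(BJ)/def2-SVP in the gas phase.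

Where does the step lead? I find a reaction energy of -37.7 kcal/mol between the minima at the two ends of the path, in electronic energy at B3LYP-D3(BJ)/def2-SVP in the gas phase. I also get a reaction energy of -45.3 kcal/mol between the minima at the two ends of the path, in electronic energy at ωB97M-V/def2-TZVP//B3LYP-D3(BJ)/def2-SVP in the gas phase. Last, I take a reaction energy of -50.2 kcal/mol between the separate, relaxed molecules of the two sides, in electronic energy at ωB97M-V/def2-TZVP//B3LYP-D3(BJ)/def2-SVP in the gas phase. The blind forecast of -45.0 kcal/mol for the reaction energy in electronic energy between the separate, relaxed molecules of the two sides at ωB97M-V/def2-TZVP//B3LYP-D3(BJ)/def2-SVP in the gas phase lies 5.2 kcal/mol over the calculated value.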